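Two bonds are at stake in `N[C:6](=O)[C:5](=[O:4])/[C:2](N)=[CH:8]/N>>N[C:6](=O)[CH:8](N)[C:2](N)=[C:5]=[O:4]`: C6-C8 forms and C5-C6 breaks. What else must change for that to happen? In the reactant, C5 carries O4, the amide carbon C6 and C2, while C2 carries an amino group and is double-bonded to C8, which has an amino group and a hydrogen of its own. In the product, C6 is bonded to C8, so the amide group has moved from C5 to C8, across C2. In the same step C2-C8 drops to a single bond and C5-C2 rises to a double bond. C5 ends with double bonds to both C2 and O4.

A barrier needs a saddle point, and a saddle point needs a level at which it was found. Here the saddle point and the minima on both sides were optimised at B3LYP-D3(BJ)/def2-SVP, in the gas phase. At the saddle point, four of the five labelled atoms form a ring, and a bond that changes only in its computed order, C5-O4, lies outside it. Every other level named below is a single point on those geometries.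

Three things stay open. How high is the barrier at the geometry's own level? How far does that number differ at each other level? And what does the reaction energy come to at each one?

Barriers are counted from the minimum at the reactant end of the path; unless something else is named they are given in electronic energy, in the gas phase, at B3LYP-D3(BJ)/def2-SVP.

Take the differences in turn. What of B3LYP/def2-SVP, which keeps the basis set? In electronic energy in the gas phase, the change from B3LYP-D3(BJ)/def2-SVP to B3LYP/def2-SVP//B3LYP-D3(BJ)/def2-SVP moves the barrier, counted from the minimum at the reactant end of the path, by 0.5 kcal/mol, which counts as about the same. What of M06-2X/def2-TZVP, with another functional and another basis set? In electronic energy in the gas phase, the change from B3LYP-D3(BJ)/def2-SVP to M06-2X/def2-TZVP//B3LYP-D3(BJ)/def2-SVP raises the barrier, counted from the minimum at the reactant end of the path, by 1.6 kcal/mol. And ωB97M-V/def2-TZVP, which keeps that basis set and changes the functional? In electronic energy in the gas phase, the change from B3LYP-D3(BJ)/def2-SVP to ωB97M-V/def2-TZVP//B3LYP-D3(BJ)/def2-SVP moves the barrier, counted from the minimum at the reactant end of the path, by 0.6 kcal/mol, which counts as about the same.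

A shift alone leaves the height itself unstated, and a careful reader wants the barriers written out. On the geometries optimised at B3LYP-D3(BJ)/def2-SVP, the saddle point's and those of the minima on both sides, the barrier in electronic energy above the minimum at the reactant end of the path in the gas phase comes to 75.0 kcal/mol at B3LYP-D3(BJ)/def2-SVP, 75.6 kcal/mol at B3LYP/def2-SVP, 76.6 kcal/mol at M06-2X/def2-TZVP and 75.7 kcal/mol at ωB97M-V/def2-TZVP.

One question remains: what separates the two ends of the path? At the geometry's own level, the calculation arrives at a reaction energy of 28.5 kcal/mol in electronic energy between the minima at the two ends of the path at B3LYP-D3(BJ)/def2-SVP in the gas phase. Then comes a reaction energy of 29.3 kcal/mol in electronic energy between the minima at the two ends of the path at B3LYP/def2-SVP//B3LYP-D3(BJ)/def2-SVP in the gas phase. The third entry is a reaction energy of 23.7 kcal/mol in electronic energy between the minima at the two ends of the path at M06-2X/def2-TZVP//B3LYP-D3(BJ)/def2-SVP in the gas phase. The fourth entry is a reaction energy of 23.0 kcal/mol in electronic energy between the minima at the two ends of the path at ωB97M-V/def2-TZVP//B3LYP-D3(BJ)/def2-SVP in the gas phase.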